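`COc1cccc(NC(=O)Nc2nc(C)c([C:3](C)=[O:4])s2)c1.[RuH:1]<-1<-2<-3<-4<-56(<-[c]7(C)[cH]5[c]4(C)[cH]3[c]1([cH]27)C)<-[NH:6](CC[O]6)C`

A: Start with what stays the same: the methoxyphenyl urea, the thiazole ring with its methyl group, and the methylated ring ligand on Ru1 appear on both sides.
B: Here is the step, a ketone meeting a ruthenium hydride: `COc1cccc(NC(=O)Nc2nc(C)c([C:3](C)=[O:4])s2)c1.[RuH:1]<-1<-2<-3<-4<-56(<-[c]7(C)[cH]5[c]4(C)[cH]3[c]1([cH]27)C)<-[NH:6](CC[O]6)C>>COc1cccc(NC(=O)Nc2nc(C)c([C@@H:3](C)[OH:4])s2)c1.[Ru:1]<-1<-2<-3<-4<-56([N:6](C)CC[O]6)<-[cH]6[c]5(C)[cH]1[c]2([cH]4[c]36C)C`.
A: The origin of the energies and coordinates is a neural network potential, OrbMol v2.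
B: How do I read the metal?
A: An arrow in the drawing marks a ligand atom that lends electrons to the metal, and arrows from neighbouring carbons stand together for one side-on hold. At the start Ru1 holds mesitylene and an amino alkoxide.
B: Ru1 carries H1, and N6 carries H6 and a methyl group, with an ethylene bridge running from N6 to the alkoxide oxygen. On the other partner, an acetyl group on the thiazole ring holds C3 and O4.
A: The step is a transfer of two hydrogens, one from ruthenium and one from nitrogen, to a carbonyl group.
B: Which bonds change?
A: By the drawing, C3-H1 and O4-H6 form, and Ru1-H1 and N6-H6 break. The ketone becomes a secondary alcohol, and C3 is drawn with one fixed handedness.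
B: Which side of the ketone takes H1?
A: The aromatic ring on C3 faces the ring ligand of Ru1, and the opposite arrangement was not computed.
B: Does the hydride cross first and leave a stop along the way?
A: The path runs through to the alcohol, and it is less sure that no ion pair, with the hydride alone moved, lies on the way behind a saddle point of its own.
B: And the two partners at the outset and at the finish?
A: At the start and at the end the two drawn molecules form a single complex. No bond lengths are given for the start and the end, as too few were checked.
B: Then go to the top. How far has H1 travelled?
A: C3-H1 measures 1.21 Å at the top, and at the top Ru1-H1 comes to 1.99 Å.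
B: And H6, between N6 and O4?
A: At the top N6-H6 is 1.11 Å, and O4-H6 is 1.43 Å at the top.
B: What about the bonds that stay, and the line of each transfer?
A: At the top O4-C3 is 1.33 Å, and at the top Ru1-N6 reads 2.12 Å. The angle Ru1-H1-C3 is 153° at the top, and at the top the angle N6-H6-O4 comes to 171°.
B: Which hydrogen leads?
A: The hydride still bridges metal and carbon at the saddle point, nearer to carbon, while the proton is on the move.
B: And the energies?
A: OrbMol v2 was fitted to ωB97M-V/def2-TZVPD; a small network trained at this level on similar steps corrected its electronic energies.
B: Zero-point energy is missing from the electronic energies, while a hydrogen moves in this step.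
A: Counting starts at the starting form, in gas-phase electronic energy.
B: The step must cross a 16.6 kcal/mol barrier.
A: Only one starting arrangement and conformer of the partners was followed.
B: The end lies 2.5 kcal/mol above the start, and the finish carries a barrier of 14.1 kcal/mol for the way back.
A: The remaining steps of the cycle were not calculated.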